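The ring of atoms in which the bonds change belongs to this reaction, `C[C:4](C)=[NH:8].C[CH:6](N)N>>C[C:4](C)([NH2:8])[C:6](C)(N)N`, and at the saddle point it holds four atoms: C4, N8, H6 and C6. The bonds that change in this step: a carbon-carbon bond forms, a hydrogen-nitrogen bond forms, a carbon-hydrogen bond breaks and a carbon-nitrogen double bond becomes a single bond; the members of its class, steps that start from two molecules, drawn from a public data set and recomputed here, share this pattern. The sorting looks at the changing bonds and at which of them share an atom, at nothing beyond in the molecules; the members hold up to 10 non-hydrogen atoms.

As a synthetic chemist, I start with the two small molecules on the left. The imine `C[C:4](C)=[NH:8]` has its double bond between C4 and N8. C4 carries two methyl groups, and N8 carries one hydrogen of its own. The partner `C[CH:6](N)N` is an ethane with both amino groups on one carbon: C6 carries a methyl group, those two amino groups and H6, the one hydrogen on that carbon.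

The imine carbon and the aminal-type carbon are the two that get joined: C6-C4 forms. C6-H6 breaks, and H6 ends up on the imine nitrogen as N8-H6 forms. C4-N8 drops to a single bond.

What is new in the product `C[C:4](C)([NH2:8])[C:6](C)(N)N` is the carbon-carbon link and an amino group at C4. C4 bears two methyl groups, N8 and C6. C6 bears a methyl group, two amino groups and C4, with no hydrogen left on it. N8 bears C4 and two hydrogens, one of them the former H6.

In this class two molecules meet at the saddle point; its barriers here are measured from the separated molecules, at B3LYP-D3(BJ)/def2-SVP, gas phase, on that level's own geometries and harmonic frequencies. No vibration is ever at rest; what all of them keep at absolute zero is the zero-point energy, and its change enters the barrier. A correction of -2.2 kcal/mol leads from this step's barrier of 74.5 kcal/mol in electronic energy to 72.3 kcal/mol with zero-point energy. Over 75 counted steps of the class: a median correction of -1.8 kcal/mol, -2.5 kcal/mol to -0.5 kcal/mol for four in five; this step's correction lies inside that range. An estimate for a further step of the class: its electronic barrier with 1.8 kcal/mol taken off, give or take 1.3 kcal/mol; at least four counted steps in five bear that out. Here: 72.7 kcal/mol with the median correction, 72.3 kcal/mol by the calculation: 0.4 kcal/mol apart, inside the margin.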